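`COc1ccc([C@H:5]2[CH:10]=[CH:4][CH2:9][CH:3]=[CH:11]2)cc1`

Which bonds change in this step, and what does its barrier come to in two kinds of calculation?

Start with the drawing, before any energy. The six-membered ring of the reactant has two saturated carbons, C5 and C9, which stand across from each other. C5 carries a methoxyphenyl group and one hydrogen, H5, with the methoxy group para to the link between the rings. Its ring neighbours C10 and C11 are double-bonded to C4 and C3. C9 carries H9 and a second hydrogen, and its ring neighbours are C4 and C3. The reaction as drawn is `COc1ccc([C@H:5]2[CH:10]=[CH:4][CH2:9][CH:3]=[CH:11]2)cc1>>COc1ccc(-[c:5]2[cH:10][cH:4][cH:9][cH:3][cH:11]2)cc1.[H][H]`.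

As drawn, from left to right, this step is a loss of dihydrogen from a cyclohexa-1,4-diene to an arene.

Two bonds to hydrogen break in this step: C5-H5 and C9-H9. The new H5-H9 bond forms, and it makes up the dihydrogen molecule. The other product has a new benzene ring built from C5, C10, C4, C9, C3 and C11, in which C5 bears the methoxyphenyl group and C9 bears one hydrogen.

Geometries from B3LYP-D3(BJ)/def2-SVP; on them electronic energies in the gas phase, barriers from the reactant at its lowest located minimum. Between B3LYP-D3(BJ)/def2-SVP and B3LYP-D3(BJ)/def2-TZVP this step's barrier moves by +0.3 kcal/mol: from 44.9 kcal/mol to 45.2 kcal/mol. Among the 100 steps of its class computed alike the median move is +0.4 kcal/mol; between +0.2 kcal/mol and +0.6 kcal/mol lie eight of ten: this step lies inside that span. What to allow for on a next step of this class computed alike: 0.2 kcal/mol around the barrier at B3LYP-D3(BJ)/def2-SVP with the class's median added, as in eight of ten or more of these steps. Taken as it is, this step's barrier at B3LYP-D3(BJ)/def2-SVP misses the one at B3LYP-D3(BJ)/def2-TZVP by 0.3 kcal/mol; with the median added the sum reads 45.3 kcal/mol and misses by 0.1 kcal/mol: within the allowance. This step is one of the 100 steps counted.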